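`O=C1CC[N+:8](=[CH2:7])[N-:5]1.CCC[CH:3]=[CH2:6]>>CCC[C@H:3]1[CH2:7][N:8]2CCC(=O)[N:5]2[CH2:6]1`

`O=C1CC[N+:8](=[CH2:7])[N-:5]1.COC(OC)[CH:3]=[CH2:6]>>COC(OC)[C@H:3]1[CH2:7][N:8]2CCC(=O)[N:5]2[CH2:6]1`

Each of the two reactions drawn here, read from left to right, is a 1,3-dipolar cycloaddition of an azomethine imine to an alkene.

Common to the propyl member and the dimethoxymethyl member is the azomethine imine, a five-membered ring of two adjacent nitrogens, two methylene carbons and a carbonyl carbon, with an exocyclic methylene group on one nitrogen. N8 carries the formal positive charge and a double bond to that exocyclic carbon, C7; N5 carries the formal negative charge and is bonded to the carbonyl carbon. Common as well is the reacting end of the alkene: C6 is an unsubstituted terminal methylene, double-bonded to C3, which bears one hydrogen and one substituent. Two bonds form in each reaction, C7-C3 and N5-C6. C7-N8 drops to a single bond, and C3-C6 drops to a single bond; no bond is drawn as broken outright. The one group that is changed is the substituent on C3: a propyl chain in the propyl member, and in the dimethoxymethyl member a single carbon bearing two methoxy groups. It sits directly on an atom that gains a bond. Each product is a bicycle of two five-membered rings sharing the nitrogen-nitrogen bond. The new ring runs through C3, C7, N8, N5 and C6.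

The two barriers have the same kind of zero: the separated molecules; every barrier below is computed at B3LYP-D3(BJ)/def2-SVP in the gas phase; the geometries come from B3LYP-D3(BJ)/def2-SVP for both kinds of energy, the harmonic frequencies from the same level; gaps of 1.0 kcal/mol or less are left uncalled; for the free energies every molecule counts as an ideal gas at 1 atm and 298.15 K; two freely moving molecules have become one body at the saddle point, which trades translation and rotation for vibration, and the free energy counts this trade where the electronic energy does not.

In electronic energy one finds a barrier of 7.2 kcal/mol for the propyl member and of 2.9 kcal/mol for the dimethoxymethyl member: the dimethoxymethyl member has the lower barrier, by 4.3 kcal/mol.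

In free energy the barrier is 22.1 kcal/mol for the propyl member and 18.3 kcal/mol for the dimethoxymethyl member, a gap of 3.8 kcal/mol with the dimethoxymethyl member as the lower.

The barriers move by +14.9 kcal/mol for the propyl member and by +15.4 kcal/mol for the dimethoxymethyl member between electronic energy and free energy; with its sign, as the dimethoxymethyl member's barrier less the propyl member's, the gap reads -4.3 kcal/mol and then -3.8 kcal/mol: a move of 0.5 kcal/mol.

Taking the counted pairs of the class together, 94 pairs of 113 reactions, barriers move by 15.2 kcal/mol in the median, gaps by 0.5 kcal/mol, each taken without its sign; in eight of ten pairs the gap moves by 1.0 kcal/mol at most; of the 63 pairs whose gap is called in electronic energy, the order in free energy is the same in 57, the reverse in none and too close to call in 6; this pair is among those counted.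

When a further pair of the class is taken up, the gap in free energy is usually found within 1.0 kcal/mol of the gap in electronic energy; a single barrier is another matter: its median move, 15.2 kcal/mol, is at least twice the gap's, 0.5 kcal/mol; what is counted is what the change of the kind of energy does to a pair's gap, not the error of the harmonic treatment.

With 0.5 kcal/mol, the move of this pair's gap lies within the allowance of 1.0 kcal/mol; and the order stands: the lower barrier is the dimethoxymethyl member's in electronic energy and in free energy.

How often such an estimate holds was counted on some computed cases of the class; for further cases it may hold less often.

The members are compared by their endo transition states, and the exo ones are left out.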